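Look at the two molecules before anything else. The diene `[CH2:8]=[CH:1][CH:4]=[CH2:2]` carries nothing but hydrogen: C8 and C2 are its methylene ends, C1 and C4 its inner carbons. Its partner `CO/[CH:7]=[CH:3]/C#N` has a methoxy group on C7 and a cyano group on C3, one on each carbon of the double bond.

What has to happen to reach `CO[C@@H:7]1[CH2:8][CH:1]=[CH:4][CH2:2][C@H:3]1C#N`? Two bonds form, C8-C7 and C2-C3. C8-C1, C4-C2 and C7-C3 each drop to a single bond, and C1-C4 rises to a double bond. In the product the methoxy and cyano groups stand on neighbouring carbons of a six-membered carbocycle. At the saddle point the reacting atoms form a ring of six atoms, and the approach is exo.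

The saddle point and the minima on both sides were optimised at B3LYP-D3(BJ)/def2-SVP; every other level you will meet is a single point on those geometries. A word on conventions before any energy: what follows is electronic energy at B3LYP-D3(BJ)/def2-SVP in the gas phase wherever nothing else is named, with each barrier counted from the separated molecules.

How high is the barrier, and how does its value depend on the level that you ask? Take the shifts one level at a time. In the calculation, going from B3LYP-D3(BJ)/def2-SVP to PBE0-D3(BJ)/def2-SVP//B3LYP-D3(BJ)/def2-SVP, in electronic energy in the gas phase, lowers the barrier, counted from the separated molecules, by 2.3 kcal/mol. Turn to another name, and going from B3LYP-D3(BJ)/def2-SVP to M06-2X/6-31G(d)//B3LYP-D3(BJ)/def2-SVP, in electronic energy in the gas phase, raises the barrier, counted from the separated molecules, by 1.3 kcal/mol. Next you come to a pair of levels that differ in their basis set. With the first of the pair, going from B3LYP-D3(BJ)/def2-SVP to ωB97X-D/def2-SVP//B3LYP-D3(BJ)/def2-SVP, in electronic energy in the gas phase, raises the barrier, counted from the separated molecules, by 3.5 kcal/mol. With the second, going from B3LYP-D3(BJ)/def2-SVP to ωB97X-D/def2-TZVP//B3LYP-D3(BJ)/def2-SVP, in electronic energy in the gas phase, raises the barrier, counted from the separated molecules, by 6.7 kcal/mol. One level remains: going from B3LYP-D3(BJ)/def2-SVP to ωB97M-V/def2-TZVP//B3LYP-D3(BJ)/def2-SVP, in electronic energy in the gas phase, raises the barrier, counted from the separated molecules, by 5.8 kcal/mol.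

And the barriers themselves? You start from a 20.7 kcal/mol barrier in electronic energy above the separated molecules at B3LYP-D3(BJ)/def2-SVP in the gas phase. Then you meet an 18.4 kcal/mol barrier in electronic energy above the separated molecules at PBE0-D3(BJ)/def2-SVP//B3LYP-D3(BJ)/def2-SVP in the gas phase. After it you have a 22.0 kcal/mol barrier in electronic energy above the separated molecules at M06-2X/6-31G(d)//B3LYP-D3(BJ)/def2-SVP in the gas phase. The pair comes next, beginning with a 24.2 kcal/mol barrier in electronic energy above the separated molecules at ωB97X-D/def2-SVP//B3LYP-D3(BJ)/def2-SVP in the gas phase. Its companion is a 27.4 kcal/mol barrier in electronic energy above the separated molecules at ωB97X-D/def2-TZVP//B3LYP-D3(BJ)/def2-SVP in the gas phase. The list closes with a 26.5 kcal/mol barrier in electronic energy above the separated molecules at ωB97M-V/def2-TZVP//B3LYP-D3(BJ)/def2-SVP in the gas phase.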